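Let us put the reactant on the board and read it slowly: `C[CH:8](O)/[CH:5]=[N:4]\[CH2:1]N`. In the middle sits a carbon-nitrogen double bond between C5 and N4. C5 is bonded to C8, the carbon that bears a hydroxyl group and a methyl group. On the other side N4 is bonded to C1, a carbon that holds an amino group and the hydrogen H1. The products are `C[CH2:8]O`, which is ethanol, and `N[CH:1]=[N+:4]=[CH-:5]`, a fragment drawn with a positive charge on N4 and a negative charge on C5.

We compare the two sides of the arrow, bond by bond. C8 ends in one product and C5 in the other, so C8-C5 breaks. H1 leaves its carbon, so C1-H1 breaks. It arrives on the carbon that has just been set free, and there C8-H1 forms. One molecule becomes two, with a hydrogen handed across the C5, N4, C1 chain.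

How high is the barrier of such a step, and what can we say about it before we look at this molecule's own calculation? For that we need relatives.

The class is defined by the bonds that form, break and change their bond order (C8-H1 forms, C8-C5 and C1-H1 break, and C1-N4 changes its bond order), by one reactant molecule and by the RGD1 data set, computed anew at B3LYP-D3(BJ)/def2-SVP; nothing else is shared by rule. The numbers of the class are counted over 43 of the reactions of this class from the RGD1 data set that we have computed anew, each with a path of our own that joins its two ends.

Before we write an energy on the board, we fix the convention: the level is ωB97M-V/def2-TZVP//B3LYP-D3(BJ)/def2-SVP in the gas phase and the energies are given in electronic energy, unless something else is named; a barrier is counted from the minimum at the reactant end of the path.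

How closely does such a card hit its own members? The test over them yields a mean absolute error of 5.2 kcal/mol for the card's own estimate of the barrier in electronic energy (the median of the other members), each member left out in turn.

Now the anchor itself. The card has a median barrier of the class of 83.9 kcal/mol in electronic energy above the minimum at the reactant end of the path. Beside it stands a median reaction energy of the class of 50.2 kcal/mol in electronic energy.

What does that give for our molecule? Here the class card's estimate of 83.9 kcal/mol for the barrier in electronic energy above the minimum at the reactant end of the path at ωB97M-V/def2-TZVP//B3LYP-D3(BJ)/def2-SVP in the gas phase, made without this reaction, came out 7.0 kcal/mol too low.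

For the case itself, the saddle point of this reaction comes with a barrier of 90.9 kcal/mol in electronic energy above the minimum at the reactant end of the path at ωB97M-V/def2-TZVP//B3LYP-D3(BJ)/def2-SVP in the gas phase. The two fragments lie at a reaction energy of 39.6 kcal/mol in electronic energy between the minima at the two ends of the path at ωB97M-V/def2-TZVP//B3LYP-D3(BJ)/def2-SVP in the gas phase.

The lengths remain. Where do the three reacting bonds stand at the top of the path? We start with the class, which has a median C8-H1 length of 1.47 Å at the transition states of the class and a median C8-C5 length of 2.60 Å.

For the new bond to hydrogen, the class card's estimate of 1.47 Å for C8-H1 at the transition state, made without this reaction, came out 0.07 Å too short. For the bond between the carbons, the class card's estimate of 2.61 Å for C8-C5 at the transition state, made without this reaction, came out 0.04 Å too long. For the old bond to hydrogen, the class card's estimate of 1.36 Å for C1-H1 at the transition state, made without this reaction, came out 0.11 Å too long.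

The optimised saddle point of our own reaction has 1.54 Å for C8-H1 and 2.57 Å for C8-C5 and 1.25 Å for C1-H1 at the transition state.

How far has the carbon-carbon bond come, set against the two bonds to H1? To speak of that we need a measure: bond orders are Wiberg bond orders in the IAO basis, at B3LYP-D3(BJ)/def2-SVP. By that measure, at the transition state, C8-C5 is further along than C8-H1. Likewise, at the transition state, C8-C5 is further along than C1-H1. As for the place of the top along the path, the saddle point is central.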